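The groups on the reacting atoms can be read directly from the drawn structures. In `COC[C:8]#[N+:7][S-:3]`, C8 carries a methoxymethyl group, attached through its methylene carbon, so the ether oxygen stands two bonds from C8. C8 is joined by a triple bond to N7, and N7 is bonded to S3, the terminal atom of the chain. N7 bears a formal positive charge and S3 a formal negative charge, and S3 carries no substituent. The second reactant, `CC(C)(C)[C:1]#[CH:6]`, is a hydrocarbon with a triple bond between C1 and C6. C1 carries a tert-butyl group, whose central carbon is bonded to three methyl groups and stands directly next to the triple bond. C6 carries one hydrogen.

The whole change is drawn as `COC[C:8]#[N+:7][S-:3].CC(C)(C)[C:1]#[CH:6]>>COC[c:8]1[n:7][s:3][c:1](C(C)(C)C)[cH:6]1`. Two new bonds join the molecules: C8-C6 forms between the substituted carbon end of the chain and the hydrogen-bearing end of the triple bond, and S3-C1 forms between the sulfur end of the chain and the carbon bearing the tert-butyl group. C8-N7 and C6-C1, each drawn as a triple bond in the reactants, each become a ring bond of the product, and no bond breaks. The nitrogen-sulfur bond is present on both sides of the arrow.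

The product, `COC[c:8]1[n:7][s:3][c:1](C(C)(C)C)[cH:6]1`, is an isothiazole, a five-membered ring that runs S3, N7, C8, C6, C1 and back to S3. It is drawn without formal charges on N7 and S3. The methoxymethyl group remains on C8, next to N7. The tert-butyl group remains on C1, next to S3. The hydrogen remains on C6, the ring carbon between the two substituted carbons.

41 reactions that we have computed ourselves make up a card of this reaction's class: each, as drawn, a 1,3-dipolar cycloaddition of a nitrile sulfide to an alkyne, each with a path that joins its two ends; all of them are computed here along the path that bonds the substituted carbon of the alkyne to the sulfur end of the dipole, and pair a nitrile sulfide with a terminal alkyne; this reaction, of which the same holds, is not among them. The level is ωB97M-V/def2-TZVP//B3LYP-D3(BJ)/def2-SVP in the gas phase, the energies are electronic, and a barrier counts from the separated molecules. The card's barriers have a median of 8.4 kcal/mol, which is the card's estimate for this reaction; eight of ten lie between 5.6 kcal/mol and 11.5 kcal/mol. As an estimate for a member left out, the median of the others has a mean absolute error of 1.9 kcal/mol; for 44% of the members it lies within two kcal/mol. This reaction's barrier from the calculation itself is 8.7 kcal/mol. Against the card's middle eight tenths this barrier lies inside the span. At 0.3 kcal/mol too low, the estimate's miss is smaller than the card's mean error of 1.9 kcal/mol. At the saddle point, for C8-C6 the card's middle eight tenths run from 2.16 Å to 2.36 Å; the median of all, 2.24 Å, is the estimate; the calculated length, 2.18 Å, lies 0.06 Å from it; for S3-C1 the card's middle eight tenths run from 2.71 Å to 3.32 Å; the median of all, 2.85 Å, is the estimate; the calculated length, 3.11 Å, lies 0.26 Å from it. Of the two forming bonds, estimate and calculation have the same one as the longer: S3-C1. By how far its bonds have changed, this is an early transition state.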